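`C[O:7][C:8]Cl.Clc1cccc([SiH3:9])c1`

Let us start with what stands on the board. C8 carries just two groups, a chlorine and the methoxy oxygen O7. On the other partner, Si9 carries three hydrogens, one of them named H9, and a benzene ring with a chlorine in the meta position.

Here is the step as drawn: `C[O:7][C:8]Cl.Clc1cccc([SiH3:9])c1>>C[O:7][C@@H:8](Cl)[SiH2:9]c1cccc(Cl)c1`.

The step drawn here, read from left to right, is an insertion of a singlet carbene into the Si-H bond of a hydrosilane.

Reading across the arrow, C8-Si9 forms, C8-H9 forms and Si9-H9 breaks, so two new bonds appear and one is lost. On the right, C8 carries chlorine, O7, Si9 and the former H9.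

We take the saddle point and the minima on both sides as optimised at B3LYP-D3(BJ)/def2-SVP, in the gas phase. Every other level here is a single point on those optimised structures. Two questions go on the board. How high is the barrier for this hydrogen and silicon pair to reach C8? And how far does that number differ from one level to the next?

Unless the sentence names something else, read every energy as electronic energy at B3LYP-D3(BJ)/def2-SVP in the gas phase and every barrier as measured from the complex of the two partners.

We begin with the level of the optimisation, where the calculation gives a 19.8 kcal/mol barrier above the complex of the two partners, in electronic energy at B3LYP-D3(BJ)/def2-SVP in the gas phase. For the whole step we write down a reaction energy of -52.2 kcal/mol between the minima at the two ends of the path, in electronic energy at B3LYP-D3(BJ)/def2-SVP in the gas phase.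

Now we change the basis set alone, and B3LYP-D3(BJ)/def2-TZVP is the first stop. Here the saddle point carries a 19.9 kcal/mol barrier above the complex of the two partners, in electronic energy at B3LYP-D3(BJ)/def2-TZVP//B3LYP-D3(BJ)/def2-SVP in the gas phase. The whole step comes to a reaction energy of -52.1 kcal/mol between the minima at the two ends of the path, in electronic energy at B3LYP-D3(BJ)/def2-TZVP//B3LYP-D3(BJ)/def2-SVP in the gas phase. Going from B3LYP-D3(BJ)/def2-SVP to B3LYP-D3(BJ)/def2-TZVP//B3LYP-D3(BJ)/def2-SVP, in electronic energy in the gas phase, moves the barrier, counted from the complex of the two partners, by 0.1 kcal/mol: the two values count as about the same.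

The second basis set gives us B3LYP-D3(BJ)/6-31G(d). We now read a 22.3 kcal/mol barrier above the complex of the two partners, in electronic energy at B3LYP-D3(BJ)/6-31G(d)//B3LYP-D3(BJ)/def2-SVP in the gas phase. Beside it we note a reaction energy of -52.2 kcal/mol between the minima at the two ends of the path, in electronic energy at B3LYP-D3(BJ)/6-31G(d)//B3LYP-D3(BJ)/def2-SVP in the gas phase. Going from B3LYP-D3(BJ)/def2-SVP to B3LYP-D3(BJ)/6-31G(d)//B3LYP-D3(BJ)/def2-SVP, in electronic energy in the gas phase, raises the barrier, counted from the complex of the two partners, by 2.5 kcal/mol.

Next on the board is B3LYP/6-31G(d), whose name differs from the last one by the dispersion term. The calculation arrives at a 19.5 kcal/mol barrier above the complex of the two partners, in electronic energy at B3LYP/6-31G(d)//B3LYP-D3(BJ)/def2-SVP in the gas phase. The whole step has a reaction energy of -53.6 kcal/mol between the minima at the two ends of the path, in electronic energy at B3LYP/6-31G(d)//B3LYP-D3(BJ)/def2-SVP in the gas phase. Going from B3LYP-D3(BJ)/def2-SVP to B3LYP/6-31G(d)//B3LYP-D3(BJ)/def2-SVP, in electronic energy in the gas phase, moves the barrier, counted from the complex of the two partners, by 0.3 kcal/mol: the two values count as about the same.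

Two further levels remain, and the first of them keeps the basis set of the last stop. The entry for the saddle point there is a 27.4 kcal/mol barrier above the complex of the two partners, in electronic energy at M06-2X/6-31G(d)//B3LYP-D3(BJ)/def2-SVP in the gas phase. For the whole step we write a reaction energy of -54.7 kcal/mol between the minima at the two ends of the path, in electronic energy at M06-2X/6-31G(d)//B3LYP-D3(BJ)/def2-SVP in the gas phase. Going from B3LYP-D3(BJ)/def2-SVP to M06-2X/6-31G(d)//B3LYP-D3(BJ)/def2-SVP, in electronic energy in the gas phase, raises the barrier, counted from the complex of the two partners, by 7.6 kcal/mol.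

The final column belongs to ωB97X-D/def2-SVP, which shares its basis set with the optimisation level. We write in a 24.5 kcal/mol barrier above the complex of the two partners, in electronic energy at ωB97X-D/def2-SVP//B3LYP-D3(BJ)/def2-SVP in the gas phase. Under it goes a reaction energy of -55.3 kcal/mol between the minima at the two ends of the path, in electronic energy at ωB97X-D/def2-SVP//B3LYP-D3(BJ)/def2-SVP in the gas phase. Going from B3LYP-D3(BJ)/def2-SVP to ωB97X-D/def2-SVP//B3LYP-D3(BJ)/def2-SVP, in electronic energy in the gas phase, raises the barrier, counted from the complex of the two partners, by 4.7 kcal/mol.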